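Notes to self on the oxygen swap in `C[C@](O)(CO)OO`. The forecaster could see the two drawn structures, the list of bonds that change, and the method to be used; it could see no energy, no length and no bond order. The labelled reaction is `C[C@@:9](O)([O:3]O)[CH2:4][OH:1]>>C[C:9](O)([OH:1])[CH2:4][O:3]O`.

What the drawing says: C9 carries a methyl group, a hydroxyl group and the hydroperoxy group through O3. Its neighbour C4 is a methylene carbon carrying the hydroxyl oxygen O1. In the product `C[C:9](O)([OH:1])[CH2:4][O:3]O` the two oxygens have traded carbons. C9-O3 breaks and C4-O1 breaks; C9-O1 forms and C4-O3 forms. The reacting atoms C9, O3, C4 and O1 make a ring of four atoms at the transition state.

Now the forecast. The forecaster reasoned that a four-centre exchange of this sort has no easy orbital route, so the barrier should be very large. It thought that the groups on C9 would help somewhat, since positive charge growing there as O3 leaves should be stabilised by the methyl group and the remaining hydroxyl group. The forecaster judged C4 a poor place for positive charge, so C4-O1 was expected to be less stretched than C9-O3 at the saddle point. The forecaster assumed that the two sides are close in energy, so the transition state should lie midway.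

On to the calculation, geometry before energy. In the starting minimum the optimised structure has C9-O3 measuring 1.44 Å at the reactant end of the path and C4-O1 measuring 1.40 Å. At the saddle point the bond to the hydroperoxy oxygen appears as C9-O3 measuring 2.21 Å at the transition state. The forecast of 2.05 Å for C9-O3 was 0.16 Å too short. The other breaking bond is found as C4-O1 measuring 1.83 Å. For this length, the forecast of 1.92 Å for C4-O1 was 0.09 Å too long, which counts as a hit. The two forming bonds show up as C9-O1 measuring 2.03 Å and C4-O3 measuring 1.94 Å.

Next question: how far has each bond come? A convention to fix beforehand: bond orders are Wiberg bond orders in the IAO basis and charges are IAO charges, at B3LYP-D3(BJ)/def2-SVP. For the breaking pair, C9-O3 stands at 83% of its change in bond order at the transition state, and C4-O1 stands at 54% of its change in bond order. For the forming pair, C9-O1 stands at 28% of its change in bond order, and C4-O3 stands at 37% of its change in bond order. Averaging is done for me: on average the four forming and breaking bonds stand at 51% of their change in bond order. The computed measure of evenness is a synchronicity of 0.76 at the transition state, and the path has a single stage. As to where the saddle point sits, the blind forecast that the transition state would be central holds: this is a central transition state.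

Finally the energies. Convention, noted once: the level is M06-2X/def2-TZVP//B3LYP-D3(BJ)/def2-SVP in the gas phase and the energies are given in electronic energy, unless something else is named; a barrier is counted from the minimum at the reactant end of the path. Between the two ends, the calculation finds a reaction energy in electronic energy between the minima at the two ends of the path at M06-2X/def2-TZVP//B3LYP-D3(BJ)/def2-SVP in the gas phase that comes to -0.5 kcal/mol. The climb to the four-membered saddle point comes out as a barrier in electronic energy above the minimum at the reactant end of the path at M06-2X/def2-TZVP//B3LYP-D3(BJ)/def2-SVP in the gas phase that comes to 84.5 kcal/mol. Worth remembering for calibration: the blind forecast of 56.0 kcal/mol for the barrier in electronic energy above the minimum at the reactant end of the path at M06-2X/def2-TZVP//B3LYP-D3(BJ)/def2-SVP in the gas phase was 28.5 kcal/mol too low.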